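Start with the drawing: `C[N:7](C/C=C/C#CC(C)(C)C)Cc1cc2c(cccc2)s1.[CH3:5][Cl:9]>>C(C#C/C=C/C[N+:7](C)([CH3:5])Cc1sc2ccccc2c1)(C)(C)C.[Cl-:9]`. N7 carries three carbon groups: a methyl, a methylene joined to the benzothiophene ring at the carbon next to sulfur, and a methylene on an alkene that runs on into an alkyne capped by a tert-butyl group. C5 is a plain methyl carbon, with three hydrogens and Cl9 on it. In the product N7-C5 forms, C5-Cl9 breaks, N7 bears a positive charge and chloride stands apart. As drawn, the step is an SN2 attack on an alkyl halide by a tertiary amine.

How high is the barrier for this step? And when one saddle point can be quoted in more than one kind of energy, and counted from more than one zero, which number do we mean? For a first number, the measure is gas-phase electronic energy, from the isolated molecules, unless said otherwise. A neural network potential named OrbMol v2 yielded both geometries and energies. The substrate and the chloromethane face a barrier that comes to 25.7 kcal/mol in electronic energy above the separate molecules. The path started from a single starting conformer.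

What happens to that number when a chemist moves to free energy? The treatment of low modes after Grimme gives each vibration an entropy between that of a harmonic oscillator and that of a free rotor, the softer the vibration the closer to the rotor, while zero-point energy and enthalpy stay harmonic. On the scale of free energy (low modes treated after Grimme, 1 atm and 298 K), the barrier counted from the separate molecules is 13.1 kcal/mol above its value in electronic energy. The step then faces a barrier that comes to 38.8 kcal/mol in free energy above the isolated molecules.

From where else can the count be made? The same saddle point also carries a barrier that comes to 29.1 kcal/mol in electronic energy above the complex of both partners. From the two partners' complex the electronic barrier is 3.4 kcal/mol higher than from the isolated molecules. In free energy, the same saddle point carries a barrier that comes to 32.4 kcal/mol in free energy above the complex of both partners. The potential mimics ωB97M-V with def2-TZVPD.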